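Let us start with what sits around the reacting atoms in `C/[C:2](C(=O)C(F)(F)F)=[S+:8]\[O-:6].c1coc(C[C:4]#[CH:9])n1>>C[C@@:2]1(C(=O)C(F)(F)F)[S:8][O:6][C:4](Cc2ncco2)=[CH:9]1`. C2 carries a methyl group and a carbonyl group that ends in a trifluoromethyl group. It is double-bonded to S8, which bears the positive charge and holds O6, which bears the negative one. On the other partner, C4 carries a methylene group leading to a five-membered ring with one oxygen and one nitrogen, and C9 is the terminal carbon of the triple bond, with its hydrogen. Reading across the arrow, C2-C9 forms, O6-C4 forms, C4-C9 drops to a double bond, and C2-S8 drops to a single bond. The product has a five-membered ring of C2, S8, O6, C4 and C9.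

The step drawn here, read from left to right, is a 1,3-dipolar cycloaddition of a sulfine (a thiocarbonyl oxide) to an alkyne. This sulfine has two forms, and this step starts from the one with the larger group on carbon across from the oxygen; its barrier and reaction energy count from that form alone.

We are looking at one saddle point. It and the minima on both sides were optimised at B3LYP-D3(BJ)/def2-SVP in the gas phase, and every other level on our board is a single point on those geometries. At that saddle point the reacting atoms form a ring of five atoms, and the form is s-cis: the non-reacting carbonyl group on C2 has its oxygen on the same side of its bond to C2 as the double bond C2-S8. How high is the barrier where the geometry was found? What does each other level give for this saddle point, and what for the reaction energy? Energies are given in electronic energy at B3LYP-D3(BJ)/def2-SVP in the gas phase and a barrier is counted from the separated molecules, unless something else is named.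

We begin where the geometry was found, and the calculation has a barrier of 13.0 kcal/mol at B3LYP-D3(BJ)/def2-SVP in the gas phase, in electronic energy, above the separated molecules. Another basis set on those geometries brings a barrier of 12.0 kcal/mol at B3LYP-D3(BJ)/6-31G(d)//B3LYP-D3(BJ)/def2-SVP in the gas phase, in electronic energy, above the separated molecules. We now change the functional and keep that basis set, and there we read a barrier of 15.7 kcal/mol at M06-2X/6-31G(d)//B3LYP-D3(BJ)/def2-SVP in the gas phase, in electronic energy, above the separated molecules. This second functional with a third basis set comes to a barrier of 23.9 kcal/mol at M06-2X/def2-TZVP//B3LYP-D3(BJ)/def2-SVP in the gas phase, in electronic energy, above the separated molecules. Staying on that third basis set, we write down a barrier of 20.0 kcal/mol at PBE0-D3(BJ)/def2-TZVP//B3LYP-D3(BJ)/def2-SVP in the gas phase, in electronic energy, above the separated molecules. The last entry on the board is a barrier of 26.3 kcal/mol at ωB97X-D/def2-TZVP//B3LYP-D3(BJ)/def2-SVP in the gas phase, in electronic energy, above the separated molecules.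

Now the other end of the step, taken in the same order. We start from a reaction energy of -63.1 kcal/mol at B3LYP-D3(BJ)/def2-SVP in the gas phase, in electronic energy, between the separate, relaxed molecules of the two sides. Beside it we put a reaction energy of -61.8 kcal/mol at B3LYP-D3(BJ)/6-31G(d)//B3LYP-D3(BJ)/def2-SVP in the gas phase, in electronic energy, between the separate, relaxed molecules of the two sides. The next line has a reaction energy of -67.7 kcal/mol at M06-2X/6-31G(d)//B3LYP-D3(BJ)/def2-SVP in the gas phase, in electronic energy, between the separate, relaxed molecules of the two sides. Under it stands a reaction energy of -52.4 kcal/mol at M06-2X/def2-TZVP//B3LYP-D3(BJ)/def2-SVP in the gas phase, in electronic energy, between the separate, relaxed molecules of the two sides. Then comes a reaction energy of -53.8 kcal/mol at PBE0-D3(BJ)/def2-TZVP//B3LYP-D3(BJ)/def2-SVP in the gas phase, in electronic energy, between the separate, relaxed molecules of the two sides. The calculation closes this column with a reaction energy of -50.3 kcal/mol at ωB97X-D/def2-TZVP//B3LYP-D3(BJ)/def2-SVP in the gas phase, in electronic energy, between the separate, relaxed molecules of the two sides.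

How far does each barrier lie from the one at the level of the geometry? We take the second functional on its two basis sets. Going from B3LYP-D3(BJ)/def2-SVP to M06-2X/6-31G(d)//B3LYP-D3(BJ)/def2-SVP, in electronic energy in the gas phase, raises the barrier, counted from the separated molecules, by 2.7 kcal/mol. Going from B3LYP-D3(BJ)/def2-SVP to M06-2X/def2-TZVP//B3LYP-D3(BJ)/def2-SVP, in electronic energy in the gas phase, raises the barrier, counted from the separated molecules, by 10.9 kcal/mol. We then take the two remaining functionals. Going from B3LYP-D3(BJ)/def2-SVP to PBE0-D3(BJ)/def2-TZVP//B3LYP-D3(BJ)/def2-SVP, in electronic energy in the gas phase, raises the barrier, counted from the separated molecules, by 7.0 kcal/mol. Going from B3LYP-D3(BJ)/def2-SVP to ωB97X-D/def2-TZVP//B3LYP-D3(BJ)/def2-SVP, in electronic energy in the gas phase, raises the barrier, counted from the separated molecules, by 13.3 kcal/mol.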